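Start with the groups at the reacting atoms. In `CC[C:4]([C:9](C)=[CH2:5])=[CH2:7]` an ethyl group stands on C4 and a methyl group on C9, while C5 and C7 are bare methylene ends. In `FC(F)[CH:8]=[O:1]` the difluoromethyl group stands on C8, the carbonyl carbon that carries O1.

What does the drawing make of these two molecules? The product is `CC[C:4]1=[C:9](C)[CH2:5][O:1][C@@H:8](C(F)F)[CH2:7]1`, with a six-membered ring of C4, C9, C5, O1, C8 and C7.

As drawn, from left to right, this step is a hetero-Diels-Alder reaction of a diene with a heterodienophile.

Two bonds form, C7-C8 and C5-O1. C4-C9 rises to a double bond, C7-C4 and C9-C5 drop to single bonds, and C8-O1 drops to a single bond.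

What might the structures alone lead one to expect? The forecaster reasoned that the difluoromethyl group would make C8 a good acceptor for the diene end C7. It reasoned that the two alkyl groups would raise the filled orbital of the diene. The forecaster expected a barrier below that of an unactivated diene with a plain aldehyde. It reasoned that two new sigma bonds in place of two pi bonds should make the step clearly exothermic. The forecaster expected somewhat less release than with an all-carbon partner because the carbonyl pi bond would be strong.

How high is the climb, then? Unless the sentence names something else, read every energy as electronic energy at ωB97M-V/def2-TZVP on geometries from B3LYP-D3(BJ)/def2-SVP in the gas phase and every barrier as measured from the separated molecules. The calculation finds a 19.0 kcal/mol barrier in electronic energy above the separated molecules at ωB97M-V/def2-TZVP//B3LYP-D3(BJ)/def2-SVP in the gas phase. On that height, the blind forecast of 21.0 kcal/mol for the barrier in electronic energy above the separated molecules at ωB97M-V/def2-TZVP//B3LYP-D3(BJ)/def2-SVP in the gas phase turned out 2.0 kcal/mol too high, which counts as a hit.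

From where is the climb counted? The separated molecules are one starting point. The complex of the two partners is another, and from it the calculation has a 19.2 kcal/mol barrier in electronic energy above the complex of the two partners at ωB97M-V/def2-TZVP//B3LYP-D3(BJ)/def2-SVP in the gas phase. Counted from the complex of the two partners the barrier in electronic energy at B3LYP-D3(BJ)/def2-SVP in the gas phase is 3.2 kcal/mol higher than counted from the separated molecules. The depth of the complex is no sharp number here: in a double-zeta basis close partners borrow each other's basis functions, and that lowers both the complex and the transition state by a few kcal/mol against the separated molecules.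

What does the level of theory change on fixed structures? The next comparison keeps every geometry as it stands and swaps the level alone. Level after level on the same structures (the saddle point and the minima on both sides, from B3LYP-D3(BJ)/def2-SVP), the barrier in electronic energy above the separated molecules in the gas phase reads 11.8 kcal/mol at B3LYP-D3(BJ)/def2-SVP, 10.9 kcal/mol at B3LYP-D3(BJ)/6-31G(d), 16.5 kcal/mol at B3LYP-D3(BJ)/def2-TZVP, 19.2 kcal/mol at M06-2X/def2-TZVP and 19.0 kcal/mol at ωB97M-V/def2-TZVP. Three shifts spell this out. For one swap of basis, in electronic energy in the gas phase, the change from B3LYP-D3(BJ)/def2-SVP to B3LYP-D3(BJ)/6-31G(d)//B3LYP-D3(BJ)/def2-SVP moves the barrier, counted from the separated molecules, by 0.9 kcal/mol: the two values count as about the same. For another, in electronic energy in the gas phase, the change from B3LYP-D3(BJ)/def2-SVP to B3LYP-D3(BJ)/def2-TZVP//B3LYP-D3(BJ)/def2-SVP raises the barrier, counted from the separated molecules, by 4.7 kcal/mol. With a change of functional as well, in electronic energy in the gas phase, the change from B3LYP-D3(BJ)/def2-SVP to M06-2X/def2-TZVP//B3LYP-D3(BJ)/def2-SVP raises the barrier, counted from the separated molecules, by 7.4 kcal/mol.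

Where does the step lead? The path ends with a reaction energy that comes to -31.2 kcal/mol in electronic energy between the minima at the two ends of the path at ωB97M-V/def2-TZVP//B3LYP-D3(BJ)/def2-SVP in the gas phase. The same two minima have a reaction energy that comes to -30.0 kcal/mol in electronic energy between the minima at the two ends of the path at B3LYP-D3(BJ)/def2-SVP in the gas phase. The step also has a reaction energy that comes to -35.2 kcal/mol in electronic energy between the separate, relaxed molecules of the two sides at ωB97M-V/def2-TZVP//B3LYP-D3(BJ)/def2-SVP in the gas phase. The blind forecast of -29.0 kcal/mol for the reaction energy in electronic energy between the separate, relaxed molecules of the two sides at ωB97M-V/def2-TZVP//B3LYP-D3(BJ)/def2-SVP in the gas phase turned out 6.2 kcal/mol too high.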